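Look at the step as drawn, `FC(F)(F)[C:5]([CH:7]=[CH2:6])=[CH2:1].c1cncc(C[CH:8]=[O:2])c1>>FC(F)(F)[C:5]1=[CH:7][CH2:6][C@H:8](Cc2cccnc2)[O:2][CH2:1]1`, and ask what sits on or next to the reacting atoms. In the left-hand molecule, C5 carries the trifluoromethyl group and is bonded to two further carbons: the methylene end C1 and C7, which is joined to the methylene end C6. In the right-hand molecule, the aldehyde carbon C8 holds O2 and a methylene group, and that methylene group carries the pyridine ring.

Which bonds have to change? Two bonds form: C6-C8 and C1-O2. Read the product and you see the rest: C5-C7 rises to a double bond, while C5-C1, C6-C7 and C8-O2 each drop to a single bond. The product holds a ring of six atoms: C1, O2, C8, C6, C7 and C5.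

As drawn, from left to right, this step is a hetero-Diels-Alder reaction of a diene with a heterodienophile.

At the saddle point the reacting atoms form a ring of six atoms, and the transition state is exo. This saddle point and the minima on both sides were optimised at B3LYP-D3(BJ)/def2-SVP, and every other level here is a single point on those structures.

So how high is the barrier, and how far does the number differ from level to level? Start with the convention: the level is B3LYP-D3(BJ)/def2-SVP in the gas phase, the energies are given in electronic energy and a barrier is counted from the separated molecules, unless something else is named. For the structures' own level, the calculation gives a barrier that comes to 17.2 kcal/mol above the separated molecules, in electronic energy at B3LYP-D3(BJ)/def2-SVP in the gas phase. And from one side of the reaction to the other? There you have a reaction energy that comes to -31.5 kcal/mol between the separate, relaxed molecules of the two sides, in electronic energy at B3LYP-D3(BJ)/def2-SVP in the gas phase.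

Now take M06-2X/6-311+G(d,p). Its single points yield a barrier that comes to 21.6 kcal/mol above the separated molecules, in electronic energy at M06-2X/6-311+G(d,p)//B3LYP-D3(BJ)/def2-SVP in the gas phase. For the two sides of the reaction, you find a reaction energy that comes to -32.3 kcal/mol between the separate, relaxed molecules of the two sides, in electronic energy at M06-2X/6-311+G(d,p)//B3LYP-D3(BJ)/def2-SVP in the gas phase. What is the shift? With B3LYP-D3(BJ)/def2-SVP as the reference, M06-2X/6-311+G(d,p)//B3LYP-D3(BJ)/def2-SVP gives a barrier, counted from the separated molecules, that is 4.4 kcal/mol higher, in electronic energy in the gas phase.

The remaining level is ωB97X-D/def2-TZVP. On the same structures it yields a barrier that comes to 23.5 kcal/mol above the separated molecules, in electronic energy at ωB97X-D/def2-TZVP//B3LYP-D3(BJ)/def2-SVP in the gas phase. Its figure for the two sides is a reaction energy that comes to -30.8 kcal/mol between the separate, relaxed molecules of the two sides, in electronic energy at ωB97X-D/def2-TZVP//B3LYP-D3(BJ)/def2-SVP in the gas phase. And the shift here? With B3LYP-D3(BJ)/def2-SVP as the reference, ωB97X-D/def2-TZVP//B3LYP-D3(BJ)/def2-SVP gives a barrier, counted from the separated molecules, that is 6.3 kcal/mol higher, in electronic energy in the gas phase.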